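I begin with the two molecules as drawn. `CC[N+:3](=[CH2:2])[O-:6]` has an ethyl group on N3, and N3 carries the formal positive charge. C2 has two hydrogens and no other group. O6 is bonded to N3 and carries the formal negative charge. `COC(=O)OC[C:8]#[CH:1]` is a terminal alkyne. C1 bears one hydrogen. C8 bears a methylene, and that methylene leads through an oxygen to the carbonate group, which ends in a methyl.

The reacting ends are C2 and O6 on one side, C1 and C8 on the other. I see two pairings, and I write both down. One puts the substituted carbon at carbon: `CC[N+:3](=[CH2:2])[O-:6].COC(=O)OC[C:8]#[CH:1]>>CC[N:3]1[CH2:2][C:8](COC(=O)OC)=[CH:1][O:6]1`. Here C2-C8 forms and O6-C1 forms, and the product is `CCN1CC(COC(=O)OC)=CO1`. The other puts the substituted carbon at oxygen: `CC[N+:3](=[CH2:2])[O-:6].COC(=O)OC[C:8]#[CH:1]>>CC[N:3]1[CH2:2][CH:1]=[C:8](COC(=O)OC)[O:6]1`. Here C2-C1 forms and O6-C8 forms, and the product is `CC[N:3]1[CH2:2][CH:1]=[C:8](COC(=O)OC)[O:6]1`. Each product has a ring of five atoms: N3, C2, the two alkyne carbons and O6. In each, C2-N3 drops to a single bond. The triple bond between C1 and C8 is drawn as a double bond in the ring.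

What would one expect from these structures alone? The forecaster reasoned that the carbonate group would be too remote to do more than pull mildly through the methylene. The forecaster judged that the alkyne would behave roughly like a simple alkyl-substituted one. It reasoned that the vacant orbital of the dipole would lie mainly on C2 and the filled orbital of the alkyne mainly on C1. A bond between C2 and C1 should then be the one this interaction favours, with O6 going to C8. The forecaster thought that the arm next to O6 would stay clear of C2 and the ethyl group. The forecaster expected that the path with the substituted carbon at oxygen would have the lower barrier. The forecaster guessed a size for the gap as well.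

What follows is electronic energy at ωB97M-V/def2-TZVP on geometries from B3LYP-D3(BJ)/def2-SVP in the gas phase, with each barrier counted from the separated molecules, wherever nothing else is named. On the direction of the fork, the blind forecast that the substituted carbon at oxygen path would have the lower barrier holds: the barrier in electronic energy above the separated molecules at ωB97M-V/def2-TZVP//B3LYP-D3(BJ)/def2-SVP in the gas phase on the substituted carbon at carbon path, 11.3 kcal/mol, is higher than that on the substituted carbon at oxygen path, 9.6 kcal/mol.

My next question is the gap between those two barriers. The barrier in electronic energy above the separated molecules at ωB97M-V/def2-TZVP//B3LYP-D3(BJ)/def2-SVP in the gas phase of the substituted carbon at oxygen path lies 1.7 kcal/mol below that of the substituted carbon at carbon path. The blind forecast of 2.0 kcal/mol for the gap by which the substituted carbon at oxygen path would lie below the other, both barriers taken in electronic energy above the separated molecules at ωB97M-V/def2-TZVP//B3LYP-D3(BJ)/def2-SVP in the gas phase, came out 0.3 kcal/mol too large, which counts as a hit. I write down the ranking of the pair. The substituted carbon at oxygen path is favoured over the substituted carbon at carbon path, of the paths computed.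

Now I go inside the two saddle points and ask how far the new bonds have come. The charges are IAO charges and the bond orders are of Wiberg's kind, in the IAO basis, at B3LYP-D3(BJ)/def2-SVP. The transition state is early in both paths. I take the path with the substituted carbon at carbon. C2-C8 has made 33% of its change in bond order at the transition state of the substituted carbon at carbon path, and O6-C1 has made 30% of its change in bond order. C2-C8 and O6-C1 are about equally far along at the transition state of the substituted carbon at carbon path. Now the other path. C2-C1 has made 36% of its change in bond order at the transition state of the substituted carbon at oxygen path, and O6-C8 has made 27% of its change in bond order.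

Then the charges, atom by atom. I begin with C2. The charge on C2 at the transition state of the substituted carbon at carbon path, -0.20 e, and that at the transition state of the substituted carbon at oxygen path, -0.19 e, are about the same. At O6 I find -0.42 e on O6 at the transition state of the substituted carbon at carbon path, beside -0.44 e on O6 at the transition state of the substituted carbon at oxygen path. The alkyne carbons are what I check next, one path at a time. The calculation puts -0.11 e on C8 at the transition state of the substituted carbon at carbon path, with -0.14 e on C1. Its rival shows -0.26 e on C1 at the transition state of the substituted carbon at oxygen path, with 0.01 e on C8.

I turn to the two products. The reaction energy in electronic energy between the separate, relaxed molecules of the two sides at ωB97M-V/def2-TZVP//B3LYP-D3(BJ)/def2-SVP in the gas phase on the substituted carbon at carbon path, -52.2 kcal/mol, and that on the substituted carbon at oxygen path, -52.7 kcal/mol, are about the same.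

One check remains, on the level used for the geometries. The barrier in electronic energy above the separated molecules at B3LYP-D3(BJ)/def2-SVP in the gas phase on the substituted carbon at oxygen path, 4.0 kcal/mol, is lower than that on the substituted carbon at carbon path, 5.7 kcal/mol.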